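How does the reaction `O=[c:8]1[o:2][n:4][c:6](-[c:9]2ccc(-c3cccc(F)c3)cc2)[o:5]1>>O=[C:8]=[O:2].Fc1cccc(-c2cc[c:9]([N:4]=[C:6]=[O:5])cc2)c1` run bond by bond, how high is its barrier, and in which order do the bonds change?

The reactant has a five-membered ring with an aryl substituent. C8 carries the carbonyl oxygen and is bonded to the ring oxygens O2 and O5. O2 is bonded to N4, and N4 is bonded to C6. C6 is bonded to O5, which closes the ring, and it carries the aryl ring at C9. That aryl ring bears a fluorophenyl group opposite C9.

As drawn, C9-N4 forms, while C9-C6, N4-O2 and C8-O5 break. The aryl group therefore moves from C6 to N4. Carbon dioxide contains C8, O2 and the carbonyl oxygen, and the isocyanate contains N4, C6 and O5. As drawn, from left to right, this step is a loss of carbon dioxide from a dioxazolone to an isocyanate (the Lossen type).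

From the structures the forecaster reasoned that N4-O2 would be the weaker of the two ring bonds, being a single bond between two electronegative atoms. The forecaster expected N4-O2 to stretch first and C8-O5 to come next. The aryl shift from C6 to N4 would come last, once N4 had lost its oxygen neighbour. The forecaster pictured a single transition state given over to ring opening, with a barrierless migration beyond it. The path would then run in two stages, and the transition state would resemble the reactant and lie early. The forecaster judged that moderate heating would be enough to pass the barrier.

Now the path itself. Here energies are given in electronic energy at B3LYP-D3(BJ)/def2-SVP in the gas phase, unless something else is named, and a barrier is counted from the minimum at the reactant end of the path. By bond order is meant the Wiberg bond order in the IAO basis.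

On the climb, the bonds to look at are N4-O2 and C8-O5. 26% into the stretch of the path in which the bonds change, the electronic energy at B3LYP-D3(BJ)/def2-SVP in the gas phase stands at 39.4 kcal/mol above the minimum at the reactant end of the path; C9-N4 is 2.23 Å long (bond order 0.09), C9-C6 is 1.51 Å long (0.91), N4-O2 is 1.80 Å long (0.55), C8-O5 is 1.94 Å long (0.37).

Where does the transition state lie? The transition state comes at 35% of the stretch of the path in which the bonds change. The blind forecast that the transition state would be early does not hold: judged by how far the bond changes have come, the transition state is central.

How high is it? The calculation gives a barrier of 42.1 kcal/mol in electronic energy above the minimum at the reactant end of the path at B3LYP-D3(BJ)/def2-SVP in the gas phase. Beside it stands a barrier of 45.1 kcal/mol in electronic energy above the minimum at the reactant end of the path at ωB97M-V/def2-TZVP//B3LYP-D3(BJ)/def2-SVP in the gas phase. The blind forecast of 30.0 kcal/mol for the barrier in electronic energy above the minimum at the reactant end of the path at B3LYP-D3(BJ)/def2-SVP in the gas phase lies 12.1 kcal/mol under the calculated value.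

Do the bonds change together or one after the other? Along the path N4-O2 changes before C9-N4, and along the path N4-O2 changes before C9-C6. Likewise, along the path C8-O5 changes before C9-N4, and along the path C8-O5 changes before C9-C6. For the two ring bonds, the blind forecast that N4-O2 would change before C8-O5 along the path has the numbers leaning against it: on the climb they put C8-O5 ahead, though not by enough on every measure for a firm call.

And the shape of the path? The forecast that the path would run in two stages does not hold: the path has a single stage.

Past the transition state, the bond to watch is C9-N4, with C9-C6 beside it. 75% into the stretch of the path in which the bonds change, the electronic energy at B3LYP-D3(BJ)/def2-SVP in the gas phase stands at 4.5 kcal/mol above the minimum at the reactant end of the path; C9-N4 is 1.57 Å long (bond order 0.78), C9-C6 is 1.78 Å long (0.29), N4-O2 is 2.55 Å long (0.00), C8-O5 is 2.46 Å long (0.02). The point at 75% of that stretch is not the path's end: its energy stands 50.2 kcal/mol above the minimum at the product end of the path. The step has a -45.7 kcal/mol reaction energy in electronic energy between the minima at the two ends of the path at B3LYP-D3(BJ)/def2-SVP in the gas phase.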